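Start with what sits on the reacting atoms in `CS(=O)(=O)/[CH:8]=[CH:6]/C.CC(C)[C:10](=[O:3])[O:7][OH:2]>>CS(=O)(=O)[C@H:8]1[C@H:6](C)[O:2]1.CC(C)[C:10]([OH:3])=[O:7]`. C8 carries the methylsulfonyl group and one hydrogen, while C6 carries a methyl group and one hydrogen. In the other molecule, O2 holds H2 and is joined to O7. O7 is joined to C10, which also carries an isopropyl group and the carbonyl oxygen O3.

The step drawn here, read from left to right, is an epoxidation of an alkene by a peracid (the Prilezhaev reaction).

Reading the two sides of the arrow, C6-O2 and C8-O2 form, O2-O7 and O2-H2 break, and H2-O3 forms. The C6-C8 double bond drops to a single bond, C10-O3 drops to a single bond, and O7-C10 rises to a double bond. The ring in the new product has three members: two carbons and one oxygen.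

When a chemist asks for the barrier of this step, what exactly is being asked? From where should the climb be counted: from the two molecules apart, or from the pair already sitting together? How much does the number move when the method changes, and what does a solvent do to it?

The setting, unless another is named: electronic energy, ωB97M-V/def2-TZVP//B3LYP-D3(BJ)/def2-SVP, the gas phase; a barrier is measured from the separated molecules. The calculation puts this step at a barrier above the separated molecules, in electronic energy at ωB97M-V/def2-TZVP//B3LYP-D3(BJ)/def2-SVP in the gas phase that comes to 25.5 kcal/mol.

The two molecules can also sit together as a complex at the reactant end of the path. Counted from there, the same saddle point has a barrier above the complex of the two partners, in electronic energy at ωB97M-V/def2-TZVP//B3LYP-D3(BJ)/def2-SVP in the gas phase that comes to 30.7 kcal/mol.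

How far apart do the two starting points lie for the method used to find the structures? Counted from the complex of the two partners the barrier in electronic energy at B3LYP-D3(BJ)/def2-SVP in the gas phase is 8.4 kcal/mol higher than counted from the separated molecules. One caution: in a basis of this size each partner borrows the other's basis functions once the two are close, which lowers the complex and the transition state by a few kcal/mol against the separated molecules (basis-set superposition).

Now keep the structures and change only the method. With the saddle point and the minima on both sides kept as optimised at B3LYP-D3(BJ)/def2-SVP, the barrier in electronic energy above the separated molecules in the gas phase comes to 12.7 kcal/mol at B3LYP-D3(BJ)/def2-SVP, 27.1 kcal/mol at M06-2X/6-311+G(d,p), 27.2 kcal/mol at M06-2X/6-31G(d) and 25.5 kcal/mol at ωB97M-V/def2-TZVP.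

Each of the two related methods can then be held against the original one. Set against B3LYP-D3(BJ)/def2-SVP, M06-2X/6-311+G(d,p)//B3LYP-D3(BJ)/def2-SVP raises the barrier, counted from the separated molecules, by 14.4 kcal/mol, both in electronic energy in the gas phase. Set against B3LYP-D3(BJ)/def2-SVP, M06-2X/6-31G(d)//B3LYP-D3(BJ)/def2-SVP raises the barrier, counted from the separated molecules, by 14.5 kcal/mol, both in electronic energy in the gas phase.

Last comes the solvent, with two continuum models for each of two solvents. At B3LYP-D3(BJ)/def2-SVP, in electronic energy, a conductor-like polarizable continuum model of acetonitrile in place of the gas phase moves the barrier, counted from the separated molecules, by 0.8 kcal/mol, which counts as about the same, and at B3LYP-D3(BJ)/def2-SVP, in electronic energy, the SMD (solvation model based on density) continuum model of acetonitrile in place of the gas phase raises the barrier, counted from the separated molecules, by 1.1 kcal/mol. Turning to the second solvent, at B3LYP-D3(BJ)/def2-SVP, in electronic energy, a conductor-like polarizable continuum model of toluene in place of the gas phase moves the barrier, counted from the separated molecules, by 0.4 kcal/mol, which counts as about the same, and at B3LYP-D3(BJ)/def2-SVP, in electronic energy, the SMD (solvation model based on density) continuum model of toluene in place of the gas phase moves the barrier, counted from the separated molecules, by 1.0 kcal/mol, which counts as about the same.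

Where does the step lead once the saddle point is passed? The step shows a -54.2 kcal/mol reaction energy between the minima at the two ends of the path, in electronic energy at B3LYP-D3(BJ)/def2-SVP in the gas phase. It also shows a -53.7 kcal/mol reaction energy between the minima at the two ends of the path, in electronic energy at ωB97M-V/def2-TZVP//B3LYP-D3(BJ)/def2-SVP in the gas phase.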